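`[Pd+:2]([c:3]1c(onc1C(=O)N[C@@H]1C[C@@H](CCC1)O)-c1ccc(C(F)(F)F)cc1)(<-[P:6](C)(c1ccccc1)C)<-[OH:1][B-:5]1(OCCO1)[c:4]1ccc(cc1)F`

Both sides of the step keep the isoxazole ring attached to palladium through C3, the para-trifluoromethylphenyl group beside the ring oxygen, the amide leading to a hydroxycyclohexyl ring, and the ethylene glycol ring on boron: `[Pd+:2]([c:3]1c(onc1C(=O)N[C@@H]1C[C@@H](CCC1)O)-c1ccc(C(F)(F)F)cc1)(<-[P:6](C)(c1ccccc1)C)<-[OH:1][B-:5]1(OCCO1)[c:4]1ccc(cc1)F>>[Pd:2](<-[P:6](C)(C)c1ccccc1)([c:3]1c(-c2ccc(cc2)C(F)(F)F)onc1C(N[C@H]1CCC[C@@H](O)C1)=O)([c:4]1ccc(F)cc1)<-[OH:1][B:5]1OCCO1`. The drawing shows a transmetalation from boron to palladium. In the drawn start, Pd2 holds C3 and P6, and it also holds O1, a hydroxy oxygen that gives both its electrons to the metal and stays attached to B5. Pd2 carries dimethylphenylphosphine through P6. Boron B5 carries O1, both oxygens of the glycol ring and the para-fluorophenyl ring through C4, and this aryl ring is the group in motion. The neural network potential OrbMol v2 gave both geometries and energies. What does the drawing leave open about C4 at the outset? The drawing leaves it out, but C4 bridges B5 and Pd2 from the start. Which bonds does the step change? The bond Pd2-C4 is completed, and C4-B5 is lost. How are the atoms around the metal arranged at the transition state? At the transition state the four atoms on Pd2 pair off, C4 across from P6 and O1 across from C3. How far has the aryl transfer advanced at that point? Pd2-C4 passes from 2.31 Å in the first minimum to 2.14 Å in the transition structure and to 2.04 Å in the second minimum. C4-B5 is 1.65 Å in the first minimum and 2.00 Å in the transition state. What happens at boron as the aryl ring departs? The sum of the three oxygen-boron-oxygen angles at B5 goes from 325° in the first minimum to 342° at the saddle point and to 360° in the second minimum. B5-O1 runs from 1.57 Å through 1.46 Å at the transition state to 1.39 Å. The potential approximates ωB97M-V/def2-TZVPD. How does the remainder of the palladium environment respond? Pd2-C3 is 1.97 Å at all three points. Pd2-P6 is 2.29 Å in the transition structure, against 2.23 Å in the first minimum and 2.36 Å in the second minimum. The angle C3-Pd2-O1 reads 172° in the transition state, against 172° in the first minimum and 174° in the second minimum. What does the energy profile look like along this path? The zero is the starting form, with gas-phase electronic energy. The path begins with a climb of 10.5 kcal/mol to the saddle point. The barrier belongs to one initial conformer. The step ends 1.9 kcal/mol below its start, leaving a return barrier of 12.4 kcal/mol. Only this step of the coupling was computed, starting from the bound boronate.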